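Question: take the addition of `C[O:6][CH3:2]` across the double bond of `[CH2:4]=[C:3](C)C#N` to give `CCC(C)(C#N)OC` through its single step, from the drawn structures to the energies.

Read the substituents off the structures. C3 is the alkene carbon that bears a methyl group and a cyano group; C4 is the unsubstituted methylene end. In the ether, O6 holds two methyl groups, and C2 is the one that is given up. In the product O6 keeps its other methyl group and sits on C3, while C2 sits on C4 as the end of an ethyl group.

The bookkeeping is short. C2-O6 breaks. O6-C3 forms and C2-C4 forms. C3-C4 drops to a single bond. The four reacting atoms C2, O6, C3 and C4 form a ring of four atoms at the transition state. Three questions are open. How long are the three forming and breaking bonds at the saddle point? How far has each come? How high is the barrier, and how do the two sides compare?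

Bond orders (Wiberg, IAO basis) and IAO charges are ours, at B3LYP-D3(BJ)/def2-SVP on the geometries of the RGD1 data set. The saddle point and the energies are that set's own: electronic energies at B3LYP-D3/TZVP in the gas phase, each side as the set optimised it, each molecule on its own. The set assigned the saddle point to this reaction with a trained classifier, and it reports no path followed from it at a DFT level.

On the geometry, the optimised saddle point has lengths of 2.38 Å for C2-C4 and 1.77 Å for O6-C3 and 2.00 Å for C2-O6 at the transition state. The alkene bond between the two new contacts shows a bond order of 1.32 for C3-C4.

How far has each bond come? Oxygen takes part in two of the changes, and for these C2-O6 and O6-C3 are about equally far along at the transition state. In shares, C2-O6 has made 55% of its change in bond order at the transition state, and O6-C3 has made 53% of its change in bond order. For the carbon-carbon contact, C2-C4 has made 45% of its change in bond order. Does the saddle point look like one side? Here on average the three forming and breaking bonds stand at 51% of their change in bond order, and the saddle point is central.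

Now the energies. The calculation gives a barrier above the separate reactants that comes to 78.8 kcal/mol. Setting the two sides against each other yields a reaction energy of -22.0 kcal/mol. The way back to alkene and ether faces a 100.8 kcal/mol reverse barrier above the product.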